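What number is the barrier of the step `C1CCC(/[CH:1]=[S+:6]/[O-:4])C1.CC(=O)[C:8]#[CH:5]>>CC(=O)[C:8]1=[CH:5][O:4][S:6][C@@H:1]1C1CCCC1`, and how far does it move with the level of theory?

On the sulfine, C1 carries a cyclopentyl ring and one hydrogen and is double-bonded to S6. S6 carries O4, drawn with a negative charge beside the positive charge on S6. On the alkyne, C8 carries the acetyl group and C5 carries a hydrogen. C1-C8 forms and O4-C5 forms, C1-S6 drops to a single bond, and C8-C5 drops to a double bond. The product has a new ring of five atoms, with oxygen bonded to sulfur.

The step drawn here, read from left to right, is a 1,3-dipolar cycloaddition of a sulfine (a thiocarbonyl oxide) to an alkyne.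

From these structures the forecaster reasoned that the acetyl group should lower the empty orbital of the alkyne. It reasoned that the alkyl group should raise the filled orbital of the sulfine. Against this it expected costs from bending the linear alkyne and from lost delocalization in the sulfine. The forecaster assumed the sulfine to be a moderate dipole. The forecaster concluded that these costs should work against the orbital help. For the overall energy, the forecaster reasoned that trading two pi bonds for two sigma bonds should release energy. It expected the weak sulfur-oxygen bond and the lost anionic stabilization of oxygen to hold that release back.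

As for the numbers, energies are given in electronic energy at ωB97M-V/def2-TZVP//B3LYP-D3(BJ)/def2-SVP in the gas phase, unless something else is named, and a barrier is counted from the separated molecules. The calculation gives this step a 17.4 kcal/mol barrier in electronic energy above the separated molecules at ωB97M-V/def2-TZVP//B3LYP-D3(BJ)/def2-SVP in the gas phase. The blind forecast of 21.0 kcal/mol for the barrier in electronic energy above the separated molecules at ωB97M-V/def2-TZVP//B3LYP-D3(BJ)/def2-SVP in the gas phase came out 3.6 kcal/mol too high.

Now the same geometries at other levels. The barrier in electronic energy above the separated molecules in the gas phase, always with the saddle point and the minima on both sides as optimised at B3LYP-D3(BJ)/def2-SVP, comes to 5.8 kcal/mol at B3LYP-D3(BJ)/def2-SVP, 6.4 kcal/mol at B3LYP-D3(BJ)/6-31G(d), 5.5 kcal/mol at PBE0-D3(BJ)/def2-SVP, 20.1 kcal/mol at ωB97X-D/def2-TZVP and 17.4 kcal/mol at ωB97M-V/def2-TZVP. Each of these can be set against the level of the geometry. With the functional kept, in electronic energy in the gas phase, the change from B3LYP-D3(BJ)/def2-SVP to B3LYP-D3(BJ)/6-31G(d)//B3LYP-D3(BJ)/def2-SVP moves the barrier, counted from the separated molecules, by 0.6 kcal/mol, which counts as about the same. With the basis set kept, in electronic energy in the gas phase, the change from B3LYP-D3(BJ)/def2-SVP to PBE0-D3(BJ)/def2-SVP//B3LYP-D3(BJ)/def2-SVP moves the barrier, counted from the separated molecules, by 0.2 kcal/mol, which counts as about the same. The last comparison concerns the range-separated functional: in electronic energy in the gas phase, the change from B3LYP-D3(BJ)/def2-SVP to ωB97X-D/def2-TZVP//B3LYP-D3(BJ)/def2-SVP raises the barrier, counted from the separated molecules, by 14.4 kcal/mol.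

The step leads on to the product ring. The path shows a -53.6 kcal/mol reaction energy in electronic energy between the minima at the two ends of the path at ωB97M-V/def2-TZVP//B3LYP-D3(BJ)/def2-SVP in the gas phase. The geometry optimisation gives a -63.7 kcal/mol reaction energy in electronic energy between the minima at the two ends of the path at B3LYP-D3(BJ)/def2-SVP in the gas phase. The calculation also has a -60.3 kcal/mol reaction energy in electronic energy between the separate, relaxed molecules of the two sides at ωB97M-V/def2-TZVP//B3LYP-D3(BJ)/def2-SVP in the gas phase. The blind forecast of -29.0 kcal/mol for the reaction energy in electronic energy between the separate, relaxed molecules of the two sides at ωB97M-V/def2-TZVP//B3LYP-D3(BJ)/def2-SVP in the gas phase came out 31.3 kcal/mol too high.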